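Which bonds have to be made and which broken in this reaction, `COC(=O)[C@@:3]12C[C@@H](CC#N)[C@@H:2]([CH:4]=[CH:8]1)[O:9][C:1]2=O>>COC(=O)[C:3]1=[CH:8][CH:4]=[CH:2][C@H](CC#N)C1.O=[C:1]=[O:9]`? Read the labels and you find that two bonds break, C3-C1 and C2-O9, and that no new bond joins two atoms that were apart. The step drawn here, read from left to right, is a retro-Diels-Alder loss of carbon dioxide from the bicyclic adduct of a 2-pyrone and an alkene.

What do you have on the left? You have one bicyclic molecule, `COC(=O)[C@@:3]12[CH:8]=[CH:4][C@@H:2]([O:9][C:1]1=O)[C@H](CC#N)C2`, with two bridgehead carbons, C3 and C2. Three bridges of two atoms each run between them. One bridge is the alkene, C8 and C4. The second is the lactone link, made of C1, which carries the carbonyl oxygen, and the ring oxygen O9. The third is a saturated stretch: a methylene group attached to C3 and a methine carbon attached to C2.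

And what does each reacting atom carry? C3 bears the methyl ester group, so it has no hydrogen. C2 bears one hydrogen, and its neighbour in the saturated bridge is the carbon with the cyanomethyl group. C8 and C4 carry one hydrogen each. C1 has no hydrogen at all. The cyano group stands two bonds away from that ring carbon and takes no part in the bond changes drawn here.

Now look to the right, where you find two molecules. The small one is `O=[C:1]=[O:9]`, carbon dioxide, and it is built from C1, O9 and the carbonyl oxygen on C1. In it, O9-C1 rises to a double bond.

The large one is `COC(=O)[C:3]1=[CH:8][CH:4]=[CH:2][C@H](CC#N)C1`, a single six-membered ring. Where do its double bonds lie? C3-C8 rises to a double bond, C4-C2 rises to a double bond, and C8-C4 drops to a single bond. You can walk round this ring: C3, C8, C4, C2, the methine carbon, the methylene carbon, and back to C3. The methyl ester group stays on C3, now an alkene carbon, and the cyanomethyl group stays on the methine carbon, which is the sole stereocentre left in the ring.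

Energies are electronic, at B3LYP-D3(BJ)/def2-SVP in the gas phase, counted from the minimum at the reactant end of the path; how far a bond has come means the share made of its change in Wiberg bond order between the path's two ends. The barrier comes to 28.9 kcal/mol, the reaction energy to -15.7 kcal/mol. The saddle point in numbers: C3-C1 1.83 Å (bond order 0.55) and C2-O9 2.11 Å (bond order 0.30). At the saddle point the two breaking bonds have come 53% of their way on the mean; its class, 246 steps computed alike, has a median of 54%, with eight of ten from 53% to 55%: this step lies at the lower edge of that span, within a point of its end. Halved at the median of their reaction energies, -9.5 kcal/mol, these steps show a median of 54% at the saddle points of the more downhill half and of 54% in the other half: within a point of each other: in this class the two halves do not part; this step is of the more downhill half. Beside two other classes computed alike, from the most downhill on, each with its median reaction energy and the median of how far the bonds have come at its saddle points: a 1,3-dipolar cycloaddition of a nitrile imine to an alkyne, 163 steps: -107.9 kcal/mol, 15%; this step's class, 246 steps: -9.5 kcal/mol, 54%; a 1,2-shift of silicon from carbon to oxygen in an acylsilane, 56 steps: +31.7 kcal/mol, 53%. Of every 100 steps of this step's class 0 have the bond in C3-C1's place further along at the saddle point, 100 the one in C2-O9's place, and in 0 the two are level or no call can be made; in this step C2-O9 is the further along. On a next step of this step's class allow for one point to either side of the class's median: eight of ten or more of its steps lie within that.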